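What do you make of this step, `C[C:2](C)([O:11][c:5]1[cH:1][c:4]2[c:7](OCC2)c[c:8]1Sc1ccncc1)[CH:9]=[CH2:6]>>[CH2:6]([CH:9]=[C:2](C)C)[C@H:1]1[C:4]2CCO[C:7]=2C=[C:8]([C:5]1=[O:11])Sc1ccncc1`? The forecaster thought the benzene ring would pay the main cost. What happens here is a Claisen rearrangement of an allyl aryl ether.

Before any number, read the drawing with me. Which bonds must change? C2-O11 breaks and C6-C1 forms. In the reactant O11 joins the ring at C5, and C1 is the ring carbon next to C5 that carries a hydrogen. In the product C5 is a carbonyl carbon, and C1 carries the new chain.

Now, what sort of barrier did the forecaster have in mind? The forecaster reasoned that the two methyl groups on C2 would weaken the carbon-oxygen bond, stabilise positive charge at C2 and add substitution to the new double bond. It expected a barrier below that of an unsubstituted allyl aryl ether. The forecaster assumed that the ring oxygen and the sulfur group at C8 would give C1 only slight help.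

And the lengths? The forecaster reasoned that the tertiary centre would let C2-O11 stretch far. It expected C6-C1 to remain long because the ring carbon should resist disturbing the benzene ring. The forecaster pictured the transition state as an aryloxy unit beside an allyl-cation-like unit.

Now you can turn to the calculation. The source of both geometries and energies is OrbMol v2 (a neural network potential). Counting starts at the path's first minimum, with gas-phase electronic energy.

How high is the climb? This step has a barrier that comes to 35.1 kcal/mol. The blind forecast of 31.0 kcal/mol for the barrier lies 4.1 kcal/mol under the calculated value. A single starting conformer stands behind the barrier.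

And the product side? There you have a reaction energy that comes to 10.4 kcal/mol from start to end of the path.

Next, look inside the saddle point, bond by bond. Bond orders are Wiberg's, by GFN2-xTB. Around the ring you find C5-C1 with a bond order of 1.17 at the saddle, C5-C8 with a bond order of 1.14 and C4-C7 with a bond order of 1.45, and the ring also has C1-C4 with a bond order of 1.28. At the oxygen the picture holds O11-C5 with a bond order of 1.48. In the three-carbon chain you see C9-C2 with a bond order of 1.41 and C6-C9 with a bond order of 1.48.

What about the two bonds drawn as breaking and forming? Their values are C2-O11 with a bond order of 0.24 and C6-C1 with a bond order of 0.33.

Take the breaking bond now. The reactant has C2-O11 measuring 1.46 Å in the path's first minimum, and the saddle point has C2-O11 measuring 2.16 Å in the transition state. The guess of 2.35 Å for C2-O11 is 0.19 Å longer than the calculated value.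

Finally, the forming bond. The product has C6-C1 at 1.57 Å at the product end, and the saddle point has a C6-C1 length of 2.17 Å at the transition state. The guess of 2.45 Å for C6-C1 is 0.28 Å longer than the calculated value. The potential was trained to match ωB97M-V in def2-TZVPD. The energy of the saddle point was lowered by three tenths of a kcal/mol, a shift fitted to DFT on steps of this kind.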